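Six atoms make up the ring in which the bonds change, and the reaction as drawn for the 1,3-dioxolan-2-yl member lays them out: `F[B-:5](F)([CH2:4][CH:8]=[CH2:1])[N+:7](C1OCCO1)=[CH2:6]>>F[B:5](F)[N:7](C1OCCO1)[CH2:6][CH2:1][CH:8]=[CH2:4]`. Read around that ring, the atoms run C1, C8, C4, B5, N7, C6, and the path back from C6 to C1 is the one link that the reactant lacks. The reactant carries a three-carbon chain with a terminal double bond on B5, a boron atom that also bears two fluorines and a formal negative charge. B5 is joined to N7, a positively charged nitrogen, and N7 is doubly bonded to the methylene end C6.

In the step, C1-C6 forms and C4-B5 breaks. C8-C4 rises to a double bond, C1-C8 drops to a single bond, and N7-C6 drops to a single bond. The product is neutral as drawn: N7 bears B5 with its two fluorines, and C6 now carries a chain that ends in a new methylene end at C4.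

All five members share this ring and these bond changes. What differs is the group on N7. That group stands outside the ring, on the atom that lies between B5, which gives up C4, and C6, which takes up C1. In every member the group is bonded to N7 through a carbon. In the 1,3-dioxolan-2-yl member the group is a five-membered ring, and its carbon on N7 carries two oxygens and one hydrogen. The other members are the tert-butyl member `C=CC[B-](F)(F)[N+](=C)C(C)(C)C`, the methyl member `C=CC[B-](F)(F)[N+](=C)C`, the isopropyl member `C=CC[B-](F)(F)[N+](=C)C(C)C` and the cyanomethyl member `C=CC[B-](F)(F)[N+](=C)CC#N`.

As drawn, they fall into two groups. In the tert-butyl, methyl and isopropyl members the group is built of carbon and hydrogen alone, and the carbon on N7 carries three methyl groups, three hydrogens, or two methyl groups and a hydrogen, respectively. In the 1,3-dioxolan-2-yl and cyanomethyl members the group holds other elements: the two ring oxygens in the first, a cyano group on the carbon bonded to N7 in the second.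

Three questions stand open. How high is the climb from each reactant to its transition state? Does the energy of the whole step change along with that climb? And how do the two drawn bonds, C1-C6 and C4-B5, stand at the saddle point from member to member?

Energies enter here, and unless the sentence names something else, read every energy as electronic energy at ωB97M-V/def2-TZVP on geometries from B3LYP-D3(BJ)/def2-SVP in the gas phase and every barrier as measured from the reactant at its lowest located minimum. Across the five reactants the step runs, in rising order of the barrier in electronic energy above the reactant at its lowest located minimum at ωB97M-V/def2-TZVP//B3LYP-D3(BJ)/def2-SVP in the gas phase: the cyanomethyl member, 6.7 kcal/mol, and the 1,3-dioxolan-2-yl member, 6.9 kcal/mol, about the same; the methyl member, 8.7 kcal/mol; the isopropyl member, 10.4 kcal/mol; the tert-butyl member, 11.6 kcal/mol. The spread comes to a range of 4.9 kcal/mol between the lowest and the highest value of the barrier in electronic energy above the reactant at its lowest located minimum at ωB97M-V/def2-TZVP//B3LYP-D3(BJ)/def2-SVP in the gas phase in the series.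

Each reactant also has its product, the open chain with the new bond at C6. From reactant to product the step comes out, in rising order of the reaction energy in electronic energy between the reactant and the product, each at its lowest located minimum at ωB97M-V/def2-TZVP//B3LYP-D3(BJ)/def2-SVP in the gas phase: the 1,3-dioxolan-2-yl member, -27.9 kcal/mol, and the cyanomethyl member, -27.7 kcal/mol, about the same; the methyl member, -24.6 kcal/mol; the isopropyl member, -23.1 kcal/mol, and the tert-butyl member, -22.4 kcal/mol, about the same.

Does the reaction energy go along with the barrier here?

Among the five members, in every pair that differs in both, the lower barrier in electronic energy above the reactant at its lowest located minimum at ωB97M-V/def2-TZVP//B3LYP-D3(BJ)/def2-SVP in the gas phase goes with the lower reaction energy between the reactant and the product, each at its lowest located minimum; in one further pair the barrier differs though the reaction energy does not.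

The saddle point itself comes next. The bond orders are of Wiberg's kind, in the IAO basis and the charges are IAO charges, at B3LYP-D3(BJ)/def2-SVP. On the position of that point along the path, the transition state is early in all five members.

How far apart are the atoms of the two drawn bonds at that point? The optimised structures have 2.13 Å for C1-C6 and 1.77 Å for C4-B5 at the transition state of the 1,3-dioxolan-2-yl member, beside 2.10 Å for C1-C6 and 1.82 Å for C4-B5 at the transition state of the tert-butyl member. Next to these stand 2.11 Å for C1-C6 and 1.80 Å for C4-B5 at the transition state of the methyl member, 2.07 Å for C1-C6 and 1.83 Å for C4-B5 at the transition state of the isopropyl member and 2.22 Å for C1-C6 and 1.74 Å for C4-B5 at the transition state of the cyanomethyl member.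

Does the C1-C6 distance at the transition state go along with the barrier?

Among the five members, in every pair that differs in both, the lower barrier in electronic energy above the reactant at its lowest located minimum at ωB97M-V/def2-TZVP//B3LYP-D3(BJ)/def2-SVP in the gas phase goes with the longer C1-C6 distance at the transition state; in four further pairs the barrier differs though that distance does not.

And the C4-B5 distance at the transition state, does it go along with the barrier?

Among the five members, in every pair that differs in both, the lower barrier in electronic energy above the reactant at its lowest located minimum at ωB97M-V/def2-TZVP//B3LYP-D3(BJ)/def2-SVP in the gas phase goes with the shorter C4-B5 distance at the transition state; in four further pairs the barrier differs though that distance does not.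

One further quantity is the charge on C6, the atom that takes up the new bond to C1. In the calculation it comes to -0.08 e on C6 at the transition state of the 1,3-dioxolan-2-yl member, -0.09 e on C6 at the transition state of the tert-butyl member and -0.09 e on C6 at the transition state of the methyl member. Beside these stand -0.10 e on C6 at the transition state of the isopropyl member and -0.08 e on C6 at the transition state of the cyanomethyl member.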